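`Fc1c(F)c(F)c([C@@:5]23[CH:1]=[CH:7][C@@H:8]([CH:2]=[CH:11]2)[CH2:9][CH2:6]3)c(F)c1F`

Start with the two bridgeheads, C5 and C8. C5 carries a pentafluorophenyl ring, and C8 carries a hydrogen. Three bridges of two carbons join them: C1 and C7, C11 and C2, and the saturated pair C6 and C9. The first two pairs are doubly bonded. Here is the reaction: `Fc1c(F)c(F)c([C@@:5]23[CH:1]=[CH:7][C@@H:8]([CH:2]=[CH:11]2)[CH2:9][CH2:6]3)c(F)c1F>>Fc1c(F)c(F)c(-[c:5]2[cH:1][cH:7][cH:8][cH:2][cH:11]2)c(F)c1F.[CH2:9]=[CH2:6]`

The step drawn here, read from left to right, is a retro-Diels-Alder loss of an alkene from a bicyclooctadiene to an arene.

What must change? C5-C6 and C8-C9 break. C9-C6 rises to a double bond, and that pair leaves as ethylene. The carbons C5, C1, C7, C8, C2 and C11 end up as a benzene ring bearing the pentafluorophenyl group.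

What would you forecast from these structures alone? The forecaster reasoned that trading two sigma bonds for two pi bonds would carry a cost. It reasoned that the new benzene ring would return a large share of that cost. The step should therefore be downhill. And the climb? The forecaster expected the six-membered ring to flatten as the two bonds stretch. The developing cyclic pi system should then stabilise the transition state.

So how high is it? What follows is electronic energy at ωB97M-V/def2-TZVP on geometries from B3LYP-D3(BJ)/def2-SVP in the gas phase wherever nothing else is named, with each barrier counted from the reactant at its lowest located minimum. For this step the calculation finds a barrier in electronic energy above the reactant at its lowest located minimum at ωB97M-V/def2-TZVP//B3LYP-D3(BJ)/def2-SVP in the gas phase that comes to 34.0 kcal/mol. The blind forecast of 37.0 kcal/mol for the barrier in electronic energy above the reactant at its lowest located minimum at ωB97M-V/def2-TZVP//B3LYP-D3(BJ)/def2-SVP in the gas phase was 3.0 kcal/mol too high.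

Now walk through the kinds of energy for that one saddle point. Zero-point energy comes in with a barrier in electronic energy with zero-point energy above the reactant at its lowest located minimum at ωB97M-V/def2-TZVP//B3LYP-D3(BJ)/def2-SVP in the gas phase that comes to 31.7 kcal/mol. Enthalpy brings a barrier in enthalpy above the reactant at its lowest located minimum at ωB97M-V/def2-TZVP//B3LYP-D3(BJ)/def2-SVP in the gas phase that comes to 32.0 kcal/mol. Free energy then brings a barrier in free energy (harmonic, 1 atm) above the reactant at its lowest located minimum at ωB97M-V/def2-TZVP//B3LYP-D3(BJ)/def2-SVP in the gas phase that comes to 31.4 kcal/mol.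

What about the low modes? Their treatment after Grimme yields a barrier in free energy (low modes after Grimme, 1 atm) above the reactant at its lowest located minimum at ωB97M-V/def2-TZVP//B3LYP-D3(BJ)/def2-SVP in the gas phase that comes to 31.4 kcal/mol.

The standard state of a free energy for a dissolved species is the reference concentration to which that free energy is referred. And with that reference changed? You get a barrier in free energy (harmonic, 1 M) above the reactant at its lowest located minimum at ωB97M-V/def2-TZVP//B3LYP-D3(BJ)/def2-SVP in the gas phase that comes to 31.4 kcal/mol, and next to it a barrier in free energy (low modes after Grimme, 1 M) above the reactant at its lowest located minimum at ωB97M-V/def2-TZVP//B3LYP-D3(BJ)/def2-SVP in the gas phase that comes to 31.4 kcal/mol.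

Now, where does the step lead? The path ends at a reaction energy in electronic energy between the minima at the two ends of the path at ωB97M-V/def2-TZVP//B3LYP-D3(BJ)/def2-SVP in the gas phase that comes to -6.9 kcal/mol. You can also quote a reaction energy in electronic energy between the minima at the two ends of the path at B3LYP-D3(BJ)/def2-SVP in the gas phase that comes to -12.9 kcal/mol. The parted molecules show a reaction energy in electronic energy between the separate, relaxed molecules of the two sides at ωB97M-V/def2-TZVP//B3LYP-D3(BJ)/def2-SVP in the gas phase that comes to -2.7 kcal/mol. The blind forecast of -14.0 kcal/mol for the reaction energy in electronic energy between the separate, relaxed molecules of the two sides at ωB97M-V/def2-TZVP//B3LYP-D3(BJ)/def2-SVP in the gas phase was 11.3 kcal/mol too low.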